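On seeing `N#CC[N:2]=[N+:7]=[N-:1].Clc1cccc([C:9]#[CH:8])c1>>N#CC[n:2]1[n:7][n:1][c:9](-c2cccc(Cl)c2)[cH:8]1`, the forecaster thought of a ring closing in a single move. As drawn, from left to right, this step is a 1,3-dipolar cycloaddition of an azide to an alkyne. Partner A is `N#CC[N:2]=[N+:7]=[N-:1]`, which bears N1, N2 and N7, and partner B is `[CH:8]#[C:9]c1cccc(Cl)c1`, which bears C8 and C9.

The drawing fixes which atoms meet. The azide contributes three nitrogens in a row, N2, N7 and N1, with N7 in the middle. N2 carries the methylene group with the cyano group on it, and N1 is the terminal nitrogen. The alkyne contributes C8 and C9. C9 carries the chlorophenyl ring and C8 carries the hydrogen. N2-C8 and N1-C9 are the new bonds. The product holds a ring of five atoms: three nitrogens and two carbons.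

From these groups the forecaster reasoned toward a barrier. It reasoned that the cyano-bearing group would withdraw electron density from the azide and would lower its frontier orbital energies. It thought that the chlorophenyl ring would extend the conjugation of the alkyne and would withdraw slightly as well. The forecaster assumed that neither molecule would be strongly activated. It expected a barrier somewhat reduced by the electron-poor azide and the aryl conjugation.

The two new bonds came next. The forecaster expected N2-C8 to be the further formed of the two, since C8 should be less hindered and should bear more of the alkyne's orbital coefficient. It expected N1-C9 at the aryl-bearing carbon to trail. The forecaster judged that both distances would still sit beyond their final bond lengths. It pictured the azide as already bent and the alkyne as beginning to distort. The forecaster concluded that the transition state would be central.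

Before any of this can be tested, the terms of comparison have to be fixed. The setting, unless another is named: electronic energy, ωB97M-V/def2-TZVP//B3LYP-D3(BJ)/def2-SVP, the gas phase, with a barrier measured from the separated molecules. Orbital energies of the separated molecules come before any barrier. In the calculation, partner A has the HOMO of partner A at -7.9 eV at B3LYP-D3(BJ)/def2-SVP and the LUMO of partner A at -1.6 eV at B3LYP-D3(BJ)/def2-SVP. Partner B has the HOMO of partner B at -6.7 eV at B3LYP-D3(BJ)/def2-SVP and the LUMO of partner B at -1.4 eV at B3LYP-D3(BJ)/def2-SVP. Set against each other, these levels give two gaps. The gap from the HOMO of partner B to the LUMO of partner A at B3LYP-D3(BJ)/def2-SVP, 5.2 eV, is smaller than the gap from the HOMO of partner A to the LUMO of partner B at B3LYP-D3(BJ)/def2-SVP, 6.5 eV.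

The energy of the transition state can be split by partner. The 17.4 kcal/mol of electronic energy to distort partner A, the 8.9 kcal/mol of electronic energy to distort partner B and the electronic interaction energy of -12.0 kcal/mol between them add up to the barrier of 14.3 kcal/mol in electronic energy above the separated molecules at B3LYP-D3(BJ)/def2-SVP in the gas phase. The barrier that this discussion turns on is a barrier of 19.9 kcal/mol above the separated molecules, in electronic energy at ωB97M-V/def2-TZVP//B3LYP-D3(BJ)/def2-SVP in the gas phase. The blind forecast of 23.0 kcal/mol for the barrier in electronic energy above the separated molecules at ωB97M-V/def2-TZVP//B3LYP-D3(BJ)/def2-SVP in the gas phase was 3.1 kcal/mol too high. Over the whole step the calculation records a reaction energy that comes to -74.3 kcal/mol between the separate, relaxed molecules of the two sides, in electronic energy at ωB97M-V/def2-TZVP//B3LYP-D3(BJ)/def2-SVP in the gas phase.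

Attention now moves to the geometry. The saddle point has a single imaginary frequency of 401i cm-1. In the finished ring the new bonds appear as N2-C8 at 1.36 Å at the product end of the path and N1-C9 at 1.37 Å. The optimised transition state shows N2-C8 at 2.17 Å at the transition state. The forecast of 2.15 Å for N2-C8 was 0.02 Å too short, which counts as a hit. The other new bond in that structure shows N1-C9 at 2.25 Å. The forecast of 2.30 Å for N1-C9 was 0.05 Å too long, which counts as a hit.

Bond orders offer a second measure of the same structure. The bond orders are of Wiberg's kind, in the IAO basis and the charges are IAO charges, at B3LYP-D3(BJ)/def2-SVP. The bond order of N2-C8 at the transition state, 0.28, and that of N1-C9, 0.27, are about the same. Within the azide and the alkyne, the transition state shows N7-N1 with a bond order of 2.17 at the transition state and C8-C9 with a bond order of 2.50. Along the path the bonds change in one stage, and along the path N2-C8 and N1-C9 change together. N2-C8 has covered 22% of the way to its product bond order at the transition state, and N1-C9 has covered 20% of the way to its product bond order. At the transition state, N2-C8 and N1-C9 are about equally far along. On average the two forming bonds stand at 21% of their change in bond order at the transition state. The blind forecast that the transition state would be central does not hold: the transition state is early.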